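`C/[N+:5]([CH2-:1])=[CH:8]\C.COC(=O)C[C:7]#[C:2]C`

Two bonds have to be made, C8-C7 and C1-C2, and the reaction as drawn is `C/[N+:5]([CH2-:1])=[CH:8]\C.COC(=O)C[C:7]#[C:2]C>>COC(=O)C[C:7]1=[C:2](C)[CH2:1][N:5](C)[C@H:8]1C`. No bond is drawn as broken outright, yet two bonds of the starting materials change their drawn order: C8-N5 drops to a single bond, and the triple bond C7-C2 ends as the double bond of the new ring.

In the azomethine ylide `C/[N+:5]([CH2-:1])=[CH:8]\C`, N5 carries the positive charge and a methyl group, C1 is a methylene end with the negative charge, and C8 is double-bonded to N5 and bears a methyl group and one hydrogen. In the alkyne `COC(=O)C[C:7]#[C:2]C`, C2 bears a methyl group, while C7 bears a methylene group that leads on to the ester group. The product `COC(=O)C[C:7]1=[C:2](C)[CH2:1][N:5](C)[C@H:8]1C` has a five-membered ring made of C1, C2, C7, C8 and N5, and it carries no formal charges. C8 is a stereocentre there, and C2 and C7 stay joined by a double bond.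

The step drawn here, read from left to right, is a 1,3-dipolar cycloaddition of an azomethine ylide to an alkyne.

Three things are open: the place of the transition state on the path, its height, and the state of the two new bonds beyond it. Two conventions come in here. By bond order is meant the Wiberg bond order in the IAO basis, by charge the IAO charge. Unless the sentence names something else, read every energy as electronic energy at B3LYP-D3(BJ)/def2-SVP in the gas phase and every barrier as measured from the complex of the two partners.

Where on the path does the transition state lie? 28% of the stretch of the path in which the bonds change lies before the transition state. Early or late is judged here by the bond orders: on average the two forming bonds have come 18% of their way at the transition state (early under 40%, late over 60%), which makes it early; the place on the way, in per cent of the stretch, is a second measure. Along the path the bonds change in one stage.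

How high does the transition state stand? The calculation gives a barrier of 4.2 kcal/mol above the complex of the two partners, in electronic energy at B3LYP-D3(BJ)/def2-SVP in the gas phase. Beside it stands a barrier of 4.9 kcal/mol above the complex of the two partners, in electronic energy at ωB97M-V/def2-TZVP//B3LYP-D3(BJ)/def2-SVP in the gas phase.

What do the two new bonds look like beyond the transition state? 51% into the stretch of the path in which the bonds change, the electronic energy at B3LYP-D3(BJ)/def2-SVP in the gas phase stands at 2.1 kcal/mol below the complex of the two partners; C8-C7 is 2.31 Å long (bond order 0.43), C1-C2 is 2.15 Å long (0.50).

Then C8 and C7 once again, with C1 and C2. 100% into that stretch the energy stands at -57.2 kcal/mol; C8-C7 is 1.69 Å long (bond order 0.91), C1-C2 is 1.56 Å long (0.96).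

The path goes on beyond the point at 100% of that stretch: the energy there is still 17.2 kcal/mol above the minimum at the product end of the path. The step as a whole comes out with a -74.4 kcal/mol reaction energy between the minima at the two ends of the path, in electronic energy at B3LYP-D3(BJ)/def2-SVP in the gas phase.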